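Start at the reactant end of the path, with two separate molecules and every bond still as drawn. The step on the page is `C[N-:8][N+:4]#[C:1]c1ccc([N+](=O)[O-])cc1.OC[C:7]#[CH:5]>>C[n:8]1[n:4][c:1](-c2ccc([N+](=O)[O-])cc2)[cH:5][c:7]1CO`. The step drawn here, read from left to right, is a 1,3-dipolar cycloaddition of a nitrile imine to an alkyne.

Take the first partner atom by atom. A methyl group is bonded to N8, which carries the formal minus charge. N8 is bonded to N4, which carries the formal plus charge, and N4 is tied to C1 by a triple bond as drawn. C1 bears a benzene ring, and that ring has a nitro group opposite the point where it joins C1. The second partner is small: a three-carbon chain with a hydroxyl group on the carbon outside the triple bond. C5 is the end of the triple bond and carries the one alkyne hydrogen, while C7 is the inner carbon and carries the hydroxymethyl group.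

Now the right side. The product holds a ring of five atoms, and every atom of both partners is still there. Two bonds form to make that ring. C1-C5 joins the carbon bearing the aryl ring to the alkyne carbon bearing the hydrogen. N8-C7 joins the methylated nitrogen to the carbon bearing the hydroxymethyl group. The hydroxymethyl group therefore stands on the ring carbon next to N8, and the ring hydrogen on C5 lies between C1 and C7. C1-N4 and C5-C7 are triple bonds on the left and ring bonds on the right.

A chemist wants two things from the calculation: how hard the step is, and how the two new bonds come about. What follows is electronic energy at B3LYP-D3(BJ)/def2-SVP in the gas phase, with each barrier counted from the complex of the two partners, wherever nothing else is named. Bond orders are Wiberg bond orders in the IAO basis.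

Where on the path does the transition state lie? The transition state comes at 18% of the stretch of the path in which the bonds change. Early or late is judged here by the bond orders: on average the two forming bonds have come 16% of their way at the transition state (early under 40%, late over 60%), which makes it early; the place on the way, in per cent of the stretch, is a second measure. How high is it? The calculation finds a 12.4 kcal/mol barrier above the complex of the two partners, in electronic energy at B3LYP-D3(BJ)/def2-SVP in the gas phase. Beside it stands a 13.7 kcal/mol barrier above the complex of the two partners, in electronic energy at ωB97M-V/def2-TZVP//B3LYP-D3(BJ)/def2-SVP in the gas phase.

Now put a ruler on the pairs C1 with C5 and N8 with C7. 25% into the stretch of the path in which the bonds change, the electronic energy at B3LYP-D3(BJ)/def2-SVP in the gas phase stands at 11.6 kcal/mol above the complex of the two partners; C1-C5 is 2.12 Å long (bond order 0.37), N8-C7 is 2.53 Å long (0.21). Then back to the same two pairs, C1 with C5 and N8 with C7. 76% into that stretch the energy stands at -49.9 kcal/mol; C1-C5 is 1.50 Å long (bond order 1.11), N8-C7 is 1.81 Å long (0.86). At 76% of that stretch the path is not yet at its end: the energy there lies 52.9 kcal/mol above the minimum at the product end of the path. The calculation gives a -102.8 kcal/mol reaction energy between the minima at the two ends of the path, in electronic energy at B3LYP-D3(BJ)/def2-SVP in the gas phase.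

Do C1-C5 and N8-C7 form together, or one after the other? Along the path N8-C7 lags behind C1-C5. C1-C5 is half changed at 39% of the stretch of the path in which the bonds change, and N8-C7 is half changed at 58% of that stretch. Along the path the bonds change in one stage.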